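`C[C:1](=[CH2:3])[CH-:2][N+:5]#[C:6]c1ccccc1Cl>>C[C:1]1=[CH:2][N:5]=[C:6](c2ccccc2Cl)[CH2:3]1`

`COC(=O)c1ccc([C:6]#[N+:5][CH-:2][C:1](C)=[CH2:3])cc1>>COC(=O)c1ccc([C:6]2=[N:5][CH:2]=[C:1](C)[CH2:3]2)cc1`

The two reactions shown share their class: either one, taken from left to right as drawn, is a 1,5-electrocyclisation of a C-vinyl nitrile ylide.

The single change between the two structures is the aryl group on C6: the 2-chlorophenyl member carries a 2-chlorophenyl ring there, and the 4-(methoxycarbonyl)phenyl member carries a 4-(methoxycarbonyl)phenyl ring. On the left-hand side of each reaction stands an open chain. C3 is a methylene end, joined by a double bond to C1; C1 also bears a methyl group and is joined to C2; C2 bears the formal negative charge and is joined to N5; N5 bears the formal positive charge and is joined by a triple bond to C6. On the right-hand side stands a neutral five-membered ring made up of C1, C2, N5, C6 and C3.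

C6-C3 is the new bond, and it closes that ring. The drawing shows no connection between two atoms lost. C1-C3 drops to a single bond, and C2-C1 rises to a double bond. C6-N5 is drawn triple on the left-hand side and double on the right-hand side.

In both members the aryl group stands directly on C6, an atom whose bonds change, and it stays there on each side. In the 2-chlorophenyl member the chlorine sits on the ring carbon next to the one bound to C6. In the 4-(methoxycarbonyl)phenyl member the ester group sits on the ring carbon opposite the one bound to C6.

Reactants and products keep the structures optimised at B3LYP-D3(BJ)/def2-SVP, at whichever level their energy is computed; which member has the lower, that is the more negative, reaction energy is said only for differences above 1.0 kcal/mol; either member's reaction energy is a difference between the reactant and the product, each at its lowest located minimum: right-hand side less left-hand side; the reaction energies compared are electronic ones, for the gas phase.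

The 2-chlorophenyl member's reaction energy at B3LYP/def2-SVP amounts to -40.8 kcal/mol, the 4-(methoxycarbonyl)phenyl member's to -42.3 kcal/mol: a difference of 1.5 kcal/mol, and the 4-(methoxycarbonyl)phenyl member lies lower.

For the reaction energy at B3LYP-D3(BJ)/def2-SVP the calculation returns -42.1 kcal/mol for the 2-chlorophenyl member and -43.3 kcal/mol for the 4-(methoxycarbonyl)phenyl member: the 4-(methoxycarbonyl)phenyl member is lower in reaction energy by 1.2 kcal/mol.

Run the 4-(methoxycarbonyl)phenyl member's reaction forwards and the 2-chlorophenyl member's backwards, on paper: the energy of that exchange is the 4-(methoxycarbonyl)phenyl member's reaction energy less the 2-chlorophenyl member's.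

From B3LYP/def2-SVP to B3LYP-D3(BJ)/def2-SVP, -1.3 kcal/mol is the shift of the 2-chlorophenyl member's reaction energy and -1.0 kcal/mol that of the 4-(methoxycarbonyl)phenyl member's: the difference goes from -1.5 kcal/mol to -1.2 kcal/mol, a change of 0.3 kcal/mol.

For 112 pairs from 98 reactions of the class, the median sizes are 0.9 kcal/mol for the shift of a reaction energy and 0.5 kcal/mol for the change of a difference; in eight pairs out of ten the change stays at 1.0 kcal/mol or less; 85 pairs can be ranked at B3LYP/def2-SVP, and at B3LYP-D3(BJ)/def2-SVP the ranking is unchanged in 77, reversed in none and lost, as too close, in 8; this pair was itself counted.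

On a further pair from this class, the difference at B3LYP/def2-SVP is kept as the estimate at B3LYP-D3(BJ)/def2-SVP, with 1.0 kcal/mol either way covering eight cases out of ten; in 77 of the 85 ranked pairs the lower member stays the same; one reaction energy alone shifts by 0.9 kcal/mol in the median, more than the 0.5 kcal/mol of a difference but short of double; agreement between the two settings is counted; the accuracy of either level is a separate matter.

The rule, applied to this pair, misses by 0.3 kcal/mol, within the 1.0 kcal/mol allowed; the ranking is the same both times: the 4-(methoxycarbonyl)phenyl member lies lower at B3LYP/def2-SVP and at B3LYP-D3(BJ)/def2-SVP.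

How often such an estimate holds was counted on some computed cases of the class; for further cases it may hold less often.

The reaction energies are better taken from ωB97M-V/def2-TZVP, which on the same geometries gives -50.1 kcal/mol for the 2-chlorophenyl member and -51.0 kcal/mol for the 4-(methoxycarbonyl)phenyl member.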